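Start with what sits on the reacting atoms in `CS[CH:7]=[C:9]=O.COC(=O)OC[CH:3]=[O:6]>>COC(=O)OC[C@@H:3]1[C@H:7](SC)[C:9](=O)[O:6]1`. Two molecules stand on the left. One is a ketene: C7 carries one hydrogen and a sulfur bearing a methyl group, and C7 is double-bonded to C9, which is double-bonded in turn to its own oxygen. So C9 has two double bonds and carries no hydrogen. The other is an aldehyde: C3 carries one hydrogen and is double-bonded to O6. Next to C3 stands a methylene group, and that methylene leads through an oxygen to a methyl carbonate group.

What can you read off the right-hand side? Look for the new connections. C7 now has a bond to C3, and C9 now has a bond to O6. Count the product's ring as drawn: four members, three carbons and one oxygen. It is a lactone, and the oxygen that C9 brought along stands as the carbonyl oxygen on the ring.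

Which bonds change, then? C7-C3 forms and C9-O6 forms. C7-C9 drops to a single bond, and C3-O6 drops to a single bond. What stays untouched? The sulfur stays on C7 with its methyl group, and the methylene stays on C3 with its carbonate. Now look at the neighbours in the product: C3 holds a hydrogen, O6, C7 and the methylene, while C7 holds a hydrogen, the sulfur, C3 and C9. Each has four different neighbours, and the product as drawn has both of these centres defined. How high is the barrier of this step?

No structure was relaxed in a solvent: each number there rests on single points at the gas-phase geometries and is set against the gas phase; energies are electronic, at B3LYP-D3(BJ)/def2-SVP, the barrier counted from the complex of the two partners; 0.5 kcal/mol or less counts as about the same. For this step the calculation gives a barrier of 22.8 kcal/mol in the gas phase. With the conductor-like model, acetonitrile raises the barrier by 0.7 kcal/mol; toluene raises it by 0.4 kcal/mol: the second counts as about the same as in the gas phase. With SMD, acetonitrile raises the barrier by 0.1 kcal/mol; toluene lowers it by 0.1 kcal/mol: both count as about the same as in the gas phase. For acetonitrile SMD leaves the barrier 0.6 kcal/mol below the conductor-like model's, the larger of the two gaps between the models. Charges are IAO charges. The labelled atoms are C3 and O6 of the aldehyde and C7 and C9 of the ketene: at them C7-C3 forms, C9-O6 forms, C7-C9 drops to a single bond and C3-O6 drops to a single bond. Signs aside, the labelled atoms bear 0.12 e less charge at the transition state than at the reactant end of the path. In every 100 steps computed alike whose labelled atoms bear over 0.10 e less charge, signs aside, at the transition state, acetonitrile in the conductor-like model lowers the barrier in 31, raises it in 33 and leaves it about the same in 36: this step belongs to the 33 with the higher barrier; in SMD acetonitrile leaves this step's barrier about the same.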